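Read as drawn, the diazoalkane `CC[C:2](C)=[N+:4]=[N-:5]` carries an ethyl and a methyl group on C2, the carbon that is doubly bonded to N4, with N5 at the open end of the diazo unit. The vinyl ether `[CH2:8]=[CH:9]OC` has a methoxy group on C9, and C8 is an unsubstituted methylene end. In the product `CC[C@:2]1(C)[CH2:8][C@H:9](OC)[N:5]=[N:4]1` a five-membered ring has closed. C2-C8 forms and N5-C9 forms, C2-N4 drops to a single bond, and C8-C9 drops to a single bond. C2 ends up bearing four carbon or nitrogen neighbours, and C9 keeps its methoxy group next to the ring nitrogen N5.

From these structures the forecaster reasoned that the two alkyl groups on C2 make the dipole a nucleophilic partner. It reasoned that the methoxy group pushes electron density toward C8, so that the pairing would be electronically mismatched. The barrier was therefore expected to exceed that of an unsubstituted diazoalkane with a bare alkene. For the reaction energy, the forecaster argued that two sigma bonds replace two pi bonds and that the release of energy should be strong. It thought that the dialkyl substitution stabilises the free dipole, so the release should be somewhat trimmed.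

A convention is needed at this point: energies are given in electronic energy at ωB97M-V/def2-TZVP//B3LYP-D3(BJ)/def2-SVP in the gas phase, unless something else is named, and a barrier is counted from the separated molecules. For this saddle point the calculation gives a barrier in electronic energy above the separated molecules at ωB97M-V/def2-TZVP//B3LYP-D3(BJ)/def2-SVP in the gas phase that comes to 14.2 kcal/mol. On the height of the saddle point, the blind forecast of 19.0 kcal/mol for the barrier in electronic energy above the separated molecules at ωB97M-V/def2-TZVP//B3LYP-D3(BJ)/def2-SVP in the gas phase lies 4.8 kcal/mol over the calculated value. The blind forecast of -32.0 kcal/mol for the reaction energy in electronic energy between the separate, relaxed molecules of the two sides at ωB97M-V/def2-TZVP//B3LYP-D3(BJ)/def2-SVP in the gas phase lies 9.5 kcal/mol over the calculated value.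

That one saddle point can be quoted in several other ways. Turning to the vibrational ground state, going from electronic energy to electronic energy with zero-point energy at B3LYP-D3(BJ)/def2-SVP in the gas phase raises the barrier, counted from the separated molecules, by 1.1 kcal/mol. The enthalpy of activation is the difference in enthalpy between the transition state and the starting molecules, which is the electronic energy difference with zero-point and thermal terms added. For this step, going from electronic energy to enthalpy at B3LYP-D3(BJ)/def2-SVP in the gas phase moves the barrier, counted from the separated molecules, by 0.4 kcal/mol, which counts as about the same. The free energy is another matter, and here the computed result is a barrier in free energy (harmonic, 1 atm) above the separated molecules at ωB97M-V/def2-TZVP//B3LYP-D3(BJ)/def2-SVP in the gas phase that comes to 28.6 kcal/mol. When the low modes are handled after Grimme, the saddle point has a barrier in free energy (low modes after Grimme, 1 atm) above the separated molecules at ωB97M-V/def2-TZVP//B3LYP-D3(BJ)/def2-SVP in the gas phase that comes to 28.6 kcal/mol. The standard state remains, and the change of it leads to a barrier in free energy (harmonic, 1 M) above the separated molecules at ωB97M-V/def2-TZVP//B3LYP-D3(BJ)/def2-SVP in the gas phase that comes to 26.7 kcal/mol.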